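In `Fc1ccc(/[CH:6]=[CH:3]\[CH2:5][N:1]=[N+:4]=[N-:2])cc1>>Fc1ccc([C@H:6]([N:2]=[N+:4]=[N-:1])[CH:3]=[CH2:5])cc1`, C6 carries a para-fluorophenyl ring and one hydrogen, C3 carries one hydrogen and links C6 to C5, and C5 is a methylene carbon that holds the azide group through N1. The azide chain runs N1, N4, N2, with N2 at its free end.

As drawn, from left to right, this step is a [3,3]-sigmatropic shift of an allylic azide (Winstein rearrangement).

Comparing the two sides, N2-C6 forms and N1-C5 breaks. C3-C6 drops to a single bond and C5-C3 rises to a double bond. The azide group thus moves to the carbon that bears the ring, now attached through N2, with N1 at the free end. C6 ends up with four different groups: the ring, the azide group, the vinyl group and hydrogen.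

The drawing leaves several questions open. Does an intermediate lie between the two structures? How long are N2-C6 and N1-C5 at the saddle point, and which of them has come further? Which of N2 and C6 takes up charge on the way there? How high is the climb, and where does the step end?

The path has a single stage, and the saddle point has a single imaginary frequency of 288i cm-1. The optimised structure there has N2-C6 at 2.17 Å and N1-C5 at 2.18 Å at the transition state. For scale, the end points of the path have N1-C5 measuring 1.48 Å at the reactant end of the path and N2-C6 measuring 1.49 Å at the product end of the path.

Lengths alone leave the question of progress open. To follow the bonds, the charges are IAO charges and the bond orders are of Wiberg's kind, in the IAO basis, at B3LYP-D3(BJ)/def2-SVP. The saddle point has an N2-C6 bond order of 0.32 at the transition state and an N1-C5 bond order of 0.31. In terms of progress, N2-C6 has made 35% of its change in bond order, while N1-C5 has made 67% of its change in bond order. Along the path N2-C6 lags behind N1-C5, with a synchronicity of 0.68 at the transition state. On average the two forming and breaking bonds stand at 51% of their change in bond order at the transition state, and this is a central transition state. Within the azide chain, the saddle point has an N2-N4 bond order of 1.89 at the transition state and an N4-N1 bond order of 1.92.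

Now the charge on the atoms of the new bond. The incoming end of the azide shows a charge of -0.19 e on N2 at the reactant end of the path and a charge of -0.32 e on N2 at the transition state. The partner carbon shows a charge of -0.14 e on C6 at the reactant end of the path and a charge of -0.03 e on C6 at the transition state.

The energy of the passage remains. The level here is ωB97M-V/def2-TZVP//B3LYP-D3(BJ)/def2-SVP in the gas phase and the kind of energy electronic energy, save where another is named; a barrier is measured from the minimum at the reactant end of the path. The calculation gives a barrier of 28.3 kcal/mol in electronic energy above the minimum at the reactant end of the path at ωB97M-V/def2-TZVP//B3LYP-D3(BJ)/def2-SVP in the gas phase. The computed step closes with a 1.9 kcal/mol reaction energy in electronic energy between the minima at the two ends of the path at ωB97M-V/def2-TZVP//B3LYP-D3(BJ)/def2-SVP in the gas phase.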